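A: In `CC(C)(C)O[C@@:4]1(C)[CH2:6][CH:3]=[N:8]1`, C4 carries a tert-butoxy group and a methyl group and sits in the ring between N8 and the methylene C6; C3, bonded to C6, bears one hydrogen and a double bond to N8.

B: Where does that ring go?

A: The step is `CC(C)(C)O[C@@:4]1(C)[CH2:6][CH:3]=[N:8]1>>CC(C)(C)O/[C:4](C)=[N:8]/[CH:3]=[CH2:6]`.

B: What class is it?

A: The step drawn here, read from left to right, is a four-electron ring opening of a 1-azetine.

B: Which bonds change?

A: C6-C4 breaks. C3-N8 drops to a single bond, N8-C4 rises to a double bond, and C6-C3 rises to a double bond. The tert-butoxy and methyl groups stay on C4.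

B: How high is the saddle point above the reactant, and how many numbers can that one saddle point carry as the kind of energy and the level change?

A: First the convention: barriers are counted from the reactant at its lowest located minimum; unless something else is named they are given in electronic energy, in the gas phase, at ωB97M-V/def2-TZVP//B3LYP-D3(BJ)/def2-SVP. On that footing the calculation gives a 23.5 kcal/mol barrier in electronic energy above the reactant at its lowest located minimum at ωB97M-V/def2-TZVP//B3LYP-D3(BJ)/def2-SVP in the gas phase.

B: Now the kinds of energy, one at a time. What does zero-point energy make of it?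

A: With it the step comes out with a 22.2 kcal/mol barrier in electronic energy with zero-point energy above the reactant at its lowest located minimum at ωB97M-V/def2-TZVP//B3LYP-D3(BJ)/def2-SVP in the gas phase.

B: Enthalpy?

A: That kind of energy yields a 22.2 kcal/mol barrier in enthalpy above the reactant at its lowest located minimum at ωB97M-V/def2-TZVP//B3LYP-D3(BJ)/def2-SVP in the gas phase.

B: And free energy?

A: With harmonic vibrations the step has a 22.3 kcal/mol barrier in free energy (harmonic, 1 atm) above the reactant at its lowest located minimum at ωB97M-V/def2-TZVP//B3LYP-D3(BJ)/def2-SVP in the gas phase.

B: What is the treatment of low modes after Grimme, and what does it give?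

A: Each vibration's entropy is taken between that of a harmonic oscillator and that of a free rotor, the softer vibrations lying closer to the rotor, while all other vibrational terms stay harmonic. In this system it gives a 22.2 kcal/mol barrier in free energy (low modes after Grimme, 1 atm) above the reactant at its lowest located minimum at ωB97M-V/def2-TZVP//B3LYP-D3(BJ)/def2-SVP in the gas phase.

B: And the standard state?

A: The other standard state gives a 22.3 kcal/mol barrier in free energy (harmonic, 1 M) above the reactant at its lowest located minimum at ωB97M-V/def2-TZVP//B3LYP-D3(BJ)/def2-SVP in the gas phase and a 22.2 kcal/mol barrier in free energy (low modes after Grimme, 1 M) above the reactant at its lowest located minimum at ωB97M-V/def2-TZVP//B3LYP-D3(BJ)/def2-SVP in the gas phase.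

B: Now the same geometries at other levels. What does each give?

A: With the saddle point and the minima on both sides kept as optimised at B3LYP-D3(BJ)/def2-SVP, the barrier in electronic energy above the reactant at its lowest located minimum in the gas phase comes to 20.3 kcal/mol at B3LYP-D3(BJ)/def2-SVP, 19.4 kcal/mol at B3LYP-D3(BJ)/def2-TZVP, 24.6 kcal/mol at ωB97X-D/def2-SVP and 23.5 kcal/mol at ωB97M-V/def2-TZVP.

B: And each shift against the level of the geometry?

A: Going from B3LYP-D3(BJ)/def2-SVP to B3LYP-D3(BJ)/def2-TZVP//B3LYP-D3(BJ)/def2-SVP, in electronic energy in the gas phase, moves the barrier, counted from the reactant at its lowest located minimum, by 0.9 kcal/mol, which counts as about the same. Going from B3LYP-D3(BJ)/def2-SVP to ωB97X-D/def2-SVP//B3LYP-D3(BJ)/def2-SVP, in electronic energy in the gas phase, raises the barrier, counted from the reactant at its lowest located minimum, by 4.3 kcal/mol.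

B: Where does the step lead?

A: The step has a reaction energy in electronic energy between the minima at the two ends of the path at B3LYP-D3(BJ)/def2-SVP in the gas phase that comes to -21.4 kcal/mol. It also has a reaction energy in electronic energy between the minima at the two ends of the path at ωB97M-V/def2-TZVP//B3LYP-D3(BJ)/def2-SVP in the gas phase that comes to -16.4 kcal/mol.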